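`C[C:6]1=[CH:10][CH2:4][S:2](=O)(=O)[CH2:8][CH:5]=[C:9]1c1ccc(F)cc1`

Exam question: beginning with C4-S2 and C8-S2, which bonds have to be broken and made in `C[C:6]1=[CH:10][CH2:4][S:2](=O)(=O)[CH2:8][CH:5]=[C:9]1c1ccc(F)cc1>>C/[C:6]([CH:10]=[CH2:4])=[C:9](\c1ccc(F)cc1)[CH:5]=[CH2:8].O=[S:2]=O`, and what sits at the reacting atoms?

The step drawn here, read from left to right, is a cheletropic loss of sulfur dioxide from a 2,7-dihydrothiepine 1,1-dioxide to a hexa-1,3,5-triene whose middle double bond is cis along the chain. In the triene that forms, the chain runs cis through the middle double bond, so the two other groups on that bond, one of them a methyl group, stand cis to each other; whether the bond is labelled E or Z depends only on the priority ranks of its groups.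

C4-S2 and C8-S2 both break, and they are the two bonds that tie S2 to carbon. No bond forms between atoms that stand apart in the reactant; the new bonding on the product side lies in links that the ring already has.

The reactant is a seven-membered ring of six carbons and one sulfur, and two oxygens are doubly bonded to that sulfur. S2 is flanked by the methylene carbons C4 and C8, each bearing two hydrogens. C4 is joined to C10, C8 is joined to C5, and C10 and C5 each bear one hydrogen. C10 is double-bonded to C6, which bears the methyl group. C5 is double-bonded to C9, which bears the para-fluorophenyl group. A single bond, C6-C9, links these two ring double bonds.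

The organic product is an open chain of six carbons, running C4, C10, C6, C9, C5, C8. C4-C10 rises to a double bond. C5-C8 rises to a double bond. C6-C9 rises to a double bond. C10-C6 drops to a single bond. C9-C5 drops to a single bond. C4 and C8 stand at the two ends of the chain, each bonded to one carbon and two hydrogens. The other product is sulfur dioxide, in which S2 has its two oxygens as its only neighbours.

The comparison is of electronic energies in the gas phase; the geometries come from B3LYP-D3(BJ)/def2-SVP and stay the same at both levels; reaction energies are differences between the separate, relaxed molecules of the two sides. For this step the calculation gives a reaction energy of 8.1 kcal/mol at B3LYP/def2-SVP and of 16.6 kcal/mol at B3LYP-D3(BJ)/def2-SVP: a shift of +8.5 kcal/mol. For this class (137 counted steps), the shift has a median of +8.9 kcal/mol, eight of ten from +8.4 kcal/mol to +9.9 kcal/mol; this step, one of those counted, lies inside that span. For a further step in this class, add 8.9 kcal/mol to its reaction energy at B3LYP/def2-SVP to estimate the one at B3LYP-D3(BJ)/def2-SVP, with a margin of 1.0 kcal/mol (how far the span above reaches from its median); such a margin covers the move from one level to the other and says nothing of the error left at the second. Worked on this step, 8.1 kcal/mol plus 8.9 kcal/mol makes 17.0 kcal/mol; at B3LYP-D3(BJ)/def2-SVP the calculation gives 16.6 kcal/mol, 0.4 kcal/mol away, inside the margin. With the geometries unchanged, a better level, ωB97M-V/def2-TZVP, gives this step a reaction energy of +24.1 kcal/mol.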